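How high is the barrier for this step on palladium? We look at the drawing: `[Pd+:4](<-[P:6](C(C)C)(C(C)C)C(C)C)(<-[OH:3][B-:2]1(OCCO1)[c:5]1ccc(F)cc1)[c:1]1c(C(=O)/C=C/c2ccc(N3CCCCC3)cc2)scc1>>[Pd:4]([c:5]1ccc(F)cc1)([c:1]1ccsc1C(=O)/C=C/c1ccc(N2CCCCC2)cc1)(<-[OH:3][B:2]1OCCO1)<-[P:6](C(C)C)(C(C)C)C(C)C`

The step is a transmetalation from a bound boronate. On the metal we read a thiophene ring held through C1, and the ring carbon beside C1 carries a ketone whose alkene runs to a benzene ring bearing a piperidine through its nitrogen. Pd4 carries triisopropylphosphine through P6. The hydroxy oxygen O3 gives both of its electrons to Pd4 and stays attached to B2. Boron sits in a five-membered ring with two oxygens and an ethylene bridge, and its fourth bond goes to C5 of a para-fluorophenyl ring. The drawing puts a plus charge on palladium and a minus charge on boron. C5 already touches Pd4 at the start, though the drawing shows no bond between the two. Pd4-C5 forms and C5-B2 breaks. Both geometries and energies were taken from OrbMol v2 (a neural network potential). We first hear the forecast made from the drawing alone.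

The forecaster saw a cationic, three-coordinate palladium with a weak fourth contact, and judged the aryl group on the anionic, tetrahedral boron electron-rich and ready to migrate, the para fluorine taking only a little from its nucleophilicity. The ring of palladium, oxygen, boron and carbon looked already assembled, so the forecaster reasoned that little large-scale motion was needed: C5 had only to slide from a loose contact into a true sigma bond while B2 flattened toward a neutral trigonal centre fed by its oxygens. O3 was thought to stay attached as a weaker donor once the boronate charge was gone. Against this the forecaster set the strong phosphine donor that C5 would end up facing, and a charge-paired start with nothing around it in the gas phase to help. The isopropyl groups seemed to add some strain while favouring the compact geometry, and the barrier was put at a moderate value. The saddle point was pictured as fairly central, perhaps a touch late in bond breaking, with the forming bond only a little beyond its final length and the breaking bond well stretched.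

Now we set that forecast beside the calculation. The potential stands in for ωB97M-V in def2-TZVPD. We start from the energies. Energies are gas-phase electronic energy, counted from the starting minimum. The calculation lands on an 11.4 kcal/mol barrier. The path began from a single initial conformer. The guess of 11.0 kcal/mol for the barrier proved 0.4 kcal/mol too low. The end minus the start is -0.8 kcal/mol, too little to call one the lower.

We turn to the geometry. At the transition state the four atoms on Pd4 pair off, C5 across from P6 and O3 across from C1. At the transition state Pd4-C5 reads 2.14 Å; it is 2.34 Å before the step and 2.04 Å after the step. The guess for the forming bond at the transition state, 2.22 Å, was 0.08 Å too long. Before the step C5-B2 is 1.64 Å, at the saddle point 2.00 Å. The guess of 1.95 Å for the breaking bond at the saddle point proved 0.05 Å too short. Before the step B2-O3 is 1.57 Å, at the transition state 1.46 Å, after the step 1.39 Å. Pd4-C1 keeps the value 1.98 Å from start to end. Before the step the angle Pd4-C5-B2 is 84°, at the transition state 76°. At the transition state the angle P6-Pd4-C5 is 178°, after the step 179°. No further arrangement of the groups round palladium was computed.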